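`C[SiH:7](C)[CH2:2][C:3](c1ccccc1Cl)=[O:5]`

Look at the drawn ketone first. C3 carries the carbonyl oxygen O5, an aromatic ring with a chlorine on the carbon next to the point of attachment, and the methylene carbon C2. C2 in turn carries Si7, and Si7 bears two methyl groups and a hydrogen. Here is the step: `C[SiH:7](C)[CH2:2][C:3](c1ccccc1Cl)=[O:5]>>C[SiH:7](C)[O:5][C:3](c1ccccc1Cl)=[CH2:2]`. The step drawn here, read from left to right, is a 1,3-shift of a silyl group from carbon to oxygen. What changes? The Si7-O5 bond forms, the Si7-C2 bond breaks, C2-C3 rises to a double bond, and C3-O5 drops to a single bond.

Now you want a barrier, and your questions start there. How high is it? Which number do you quote, when one saddle point can carry several? Does the kind of energy move it, and does the level of theory?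

Let us fix the convention: barriers are counted from the minimum at the reactant end of the path; unless something else is named they are given in electronic energy, in the gas phase, at ωB97M-V/def2-TZVP//B3LYP-D3(BJ)/def2-SVP. On that footing the step has a 29.2 kcal/mol barrier in electronic energy above the minimum at the reactant end of the path at ωB97M-V/def2-TZVP//B3LYP-D3(BJ)/def2-SVP in the gas phase.

Now walk through the kinds of energy. Take zero-point energy, and the step has a 28.4 kcal/mol barrier in electronic energy with zero-point energy above the minimum at the reactant end of the path at ωB97M-V/def2-TZVP//B3LYP-D3(BJ)/def2-SVP in the gas phase. On the geometries' side of the comparison, going from electronic energy to electronic energy with zero-point energy at B3LYP-D3(BJ)/def2-SVP in the gas phase moves the barrier, counted from the minimum at the reactant end of the path, by 0.8 kcal/mol, which counts as about the same. What about enthalpy? The calculation reaches a 27.9 kcal/mol barrier in enthalpy above the minimum at the reactant end of the path at ωB97M-V/def2-TZVP//B3LYP-D3(BJ)/def2-SVP in the gas phase, and going from electronic energy to enthalpy at B3LYP-D3(BJ)/def2-SVP in the gas phase lowers the barrier, counted from the minimum at the reactant end of the path, by 1.3 kcal/mol. And free energy? Here you meet a 29.8 kcal/mol barrier in free energy (harmonic, 1 atm) above the minimum at the reactant end of the path at ωB97M-V/def2-TZVP//B3LYP-D3(BJ)/def2-SVP in the gas phase, and going from electronic energy to free energy (harmonic, 1 atm) at B3LYP-D3(BJ)/def2-SVP in the gas phase moves the barrier, counted from the minimum at the reactant end of the path, by 0.6 kcal/mol, which counts as about the same. Treat the low modes differently and you find a 29.3 kcal/mol barrier in free energy (low modes after Grimme, 1 atm) above the minimum at the reactant end of the path at ωB97M-V/def2-TZVP//B3LYP-D3(BJ)/def2-SVP in the gas phase. A standard state is the reference pressure or concentration at which each species is taken to stand when its free energy is quoted. Change the standard state and the step has a 29.8 kcal/mol barrier in free energy (harmonic, 1 M) above the minimum at the reactant end of the path at ωB97M-V/def2-TZVP//B3LYP-D3(BJ)/def2-SVP in the gas phase or a 29.3 kcal/mol barrier in free energy (low modes after Grimme, 1 M) above the minimum at the reactant end of the path at ωB97M-V/def2-TZVP//B3LYP-D3(BJ)/def2-SVP in the gas phase.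

Next, keep the geometries and swap the level. How do the numbers stand side by side? The barrier in electronic energy above the minimum at the reactant end of the path in the gas phase, always with the saddle point and the minima on both sides as optimised at B3LYP-D3(BJ)/def2-SVP, comes to 32.3 kcal/mol at B3LYP-D3(BJ)/def2-SVP, 31.1 kcal/mol at B3LYP/6-31G(d), 31.1 kcal/mol at B3LYP-D3(BJ)/def2-TZVP, 34.3 kcal/mol at ωB97X-D/def2-SVP and 29.2 kcal/mol at ωB97M-V/def2-TZVP. Three of these levels can also be set against the level of the geometry. For the first, in electronic energy in the gas phase, the change from B3LYP-D3(BJ)/def2-SVP to B3LYP/6-31G(d)//B3LYP-D3(BJ)/def2-SVP lowers the barrier, counted from the minimum at the reactant end of the path, by 1.2 kcal/mol. For the second, in electronic energy in the gas phase, the change from B3LYP-D3(BJ)/def2-SVP to B3LYP-D3(BJ)/def2-TZVP//B3LYP-D3(BJ)/def2-SVP lowers the barrier, counted from the minimum at the reactant end of the path, by 1.2 kcal/mol. For the third, in electronic energy in the gas phase, the change from B3LYP-D3(BJ)/def2-SVP to ωB97X-D/def2-SVP//B3LYP-D3(BJ)/def2-SVP raises the barrier, counted from the minimum at the reactant end of the path, by 2.0 kcal/mol.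

Where does the step lead? The step has a -7.4 kcal/mol reaction energy in electronic energy between the minima at the two ends of the path at B3LYP-D3(BJ)/def2-SVP in the gas phase. It also has a -9.3 kcal/mol reaction energy in electronic energy between the minima at the two ends of the path at ωB97M-V/def2-TZVP//B3LYP-D3(BJ)/def2-SVP in the gas phase.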